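`[Pd+:4]([c:6]1c(Oc2c(C)cccc2C)cc(Nc2ccc(cc2)C#N)nn1)(<-[OH:1][B-:2](O)(O)[c:5]1cccs1)<-[P:3](C)(C)C>>[Pd:4]([c:6]1nnc(Nc2ccc(C#N)cc2)cc1Oc1c(C)cccc1C)(<-[P:3](C)(C)C)([c:5]1cccs1)<-[OH:1][B:2](O)O`

I start at the far end, at the cyano group on a benzene ring. Straight across that ring sits an amino link. It leads me into a six-membered ring with two adjacent nitrogens. That ring also carries an oxygen, and the oxygen holds a phenyl ring with two methyl groups flanking the link. The next ring carbon is C6, and C6 sits on the metal. I have reached Pd4. Pd4 carries trimethylphosphine through P3. The third contact is O1, a hydroxy oxygen that gives its electrons to the metal. O1 leads me on to B2. B2 holds two further hydroxy groups and a thiophene ring through C5, the carbon beside sulfur. In the end structure that ring sits on the metal, and B2 keeps its three oxygens. C5 leaves B2 for Pd4. The step is an aryl transfer from boron to palladium (a transmetalation).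

The drawing leaves me some questions. Does C5 touch the metal before the transfer begins? How far along is each bond at the transition state? How do the four contacts on the metal arrange themselves? What happens around boron? How much energy does the step cost? A neural network potential named OrbMol v2 produced both geometries and energies.

The drawing leaves it out, but C5 bridges B2 and Pd4 from the start. C5-B2 goes from 1.65 Å in the first minimum to 1.96 Å at the saddle point. Pd4-C5 reads 2.16 Å at the saddle point, against 2.42 Å in the first minimum and 2.04 Å in the second minimum. The potential mimics ωB97M-V/def2-TZVPD. At the transition state the four atoms on Pd4 pair off, C5 across from P3 and O1 across from C6. Pd4-C6 is 1.98 Å in the first minimum, 1.98 Å at the transition state and 1.97 Å in the second minimum. In the first minimum Pd4-O1 is 2.13 Å, at the saddle point 2.15 Å. At the transition state Pd4-P3 comes to 2.27 Å; it is 2.24 Å in the first minimum and 2.33 Å in the second minimum. The sum of the three oxygen-boron-oxygen angles at B2 is 329° in the first minimum, 340° at the transition state and 360° in the second minimum.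

I turn to the energies. The measure is gas-phase electronic energy, from the first minimum. The path crosses a saddle point 12.3 kcal/mol above the start. The path was followed from one initial conformer. The second minimum sits 5.5 kcal/mol below the first. I also write down 17.8 kcal/mol for the reverse step. I keep one limit in view. This is a single step of the cycle, from a complex taken as formed.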